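`CC(C)(C)C[CH:7]=[O+:5][BH-:1](C)C`

H1-C7 has to be made and B1-H1 has to be broken in the reaction drawn as `CC(C)(C)C[CH:7]=[O+:5][BH-:1](C)C>>CC(C)(C)C[CH2:7][O:5][B:1](C)C`. As drawn, from left to right, this step is a hydride shift from boron to carbon in the Lewis adduct of a borane and a carbonyl compound. The left side is a single molecule, the adduct of dimethylborane with an aldehyde. B1 has four bonds, to two methyl groups, to H1 and to O5, and it bears the formal negative charge. O5 bears the formal positive charge and is doubly bonded to C7. C7 is the former aldehyde carbon: besides O5 it carries one hydrogen and a methylene group, and that methylene group carries a tert-butyl group. The right side is also a single molecule, a neutral alkoxyborane with no formal charges. B1 has three bonds here, to the two methyl groups and to O5. H1 passes from B1 to C7, which now bears two hydrogens, the former H1 and the one drawn on the left. C7-O5 drops to a single bond. O5 has two single bonds, one to B1 and one to C7, and links the dimethylboryl group to an unbranched two-carbon chain that ends in the tert-butyl group. The energies are electronic, in the gas phase; one set of geometries, optimised at B3LYP-D3(BJ)/def2-SVP, serves both levels; a reaction energy is the difference between the reactant and the product, each at its lowest located minimum. For this step the calculation gives a reaction energy of -44.9 kcal/mol at M06-2X/def2-TZVP and of -42.9 kcal/mol at ωB97M-V/def2-TZVP: the reaction energy shifts by +2.0 kcal/mol. For this class (253 counted steps), the median shift is +2.2 kcal/mol, with eight of ten between +1.8 kcal/mol and +2.6 kcal/mol; this step is among those counted and lies inside that span. Given a further step of the class, its reaction energy at M06-2X/def2-TZVP plus 2.2 kcal/mol stands for the one at ωB97M-V/def2-TZVP, give or take 0.4 kcal/mol, that span's farthest reach from its median; that margin is on the change of level alone. On this step: -44.9 kcal/mol plus 2.2 kcal/mol gives -42.7 kcal/mol; the value computed at ωB97M-V/def2-TZVP is -42.9 kcal/mol; the two values lie 0.2 kcal/mol apart, inside the margin.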